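I take nothing about this step on trust, so I begin with what the two molecules offer in their frontier orbitals. Partner A is `C[C:9](C)=[O+:7][O-:3]`, which bears O3, O7 and C9, and partner B is `CC(=O)CC[SH:8]`, which bears H8 and S8. For partner A the calculation places the HOMO of partner A at -6.0 eV at B3LYP-D3(BJ)/def2-SVP and the LUMO of partner A at -1.6 eV at B3LYP-D3(BJ)/def2-SVP. Partner B shows the HOMO of partner B at -6.3 eV at B3LYP-D3(BJ)/def2-SVP and the LUMO of partner B at -0.7 eV at B3LYP-D3(BJ)/def2-SVP. Which occupied orbital stands closest to an empty one across the pair? The gap from the HOMO of partner A to the LUMO of partner B at B3LYP-D3(BJ)/def2-SVP, 5.3 eV, is larger than the gap from the HOMO of partner B to the LUMO of partner A at B3LYP-D3(BJ)/def2-SVP, 4.7 eV.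

Those are levels of the separate molecules, and the drawing comes next: `C[C:9](C)=[O+:7][O-:3].CC(=O)CC[SH:8]>>CC(=O)CC[S:8][C:9](C)(C)[O:7][OH:3]`. As drawn, from left to right, this step is an addition of the S-H bond of a single thiol molecule across a carbonyl oxide, computed in the gas phase. What can be read off the structures? C9 carries two methyl groups and a double bond to O7, which bears the formal positive charge. O3, bound to O7, bears the formal negative charge. S8 bears H8 and a chain of two methylene groups that ends at a ketone carbonyl, and this ketone group stands unchanged on both sides of the drawing. Two bonds form, C9-S8 and O3-H8, and S8-H8 breaks. C9-O7 drops to a single bond.

So what must be known? How long are these bonds at the saddle point, and how far has each changed? By bond order is meant the Wiberg bond order in the IAO basis, by charge the IAO charge, at B3LYP-D3(BJ)/def2-SVP. The optimised saddle point has 2.81 Å for C9-S8 and 1.41 Å for O3-H8 and 1.52 Å for S8-H8 at the transition state. C9-S8 stands at 21% of its change in bond order, O3-H8 stands at 30% of its change in bond order and S8-H8 stands at 29% of its change in bond order. What of C9-O7, drawn double on one side and single on the other? The saddle point has a bond order of 1.40 for C9-O7.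

Do the two bonds at the migrating hydrogen keep pace? At the transition state, O3-H8 and S8-H8 are about equally far along, and along the path O3-H8 and S8-H8 change together. Is there an intermediate stage to look for? Along the path the bonds change in one stage. Where does the saddle point stand between the two ends? On average the three forming and breaking bonds stand at 27% of their change in bond order at the transition state, and this is an early transition state.

What actually moves at that point? The structure carries a single imaginary frequency of 607i cm-1. O3-H8 makes up 63% of the stretching of the three forming and breaking bonds in the imaginary mode, S8-H8 makes up 35% of the stretching of the three forming and breaking bonds in the imaginary mode and C9-S8 makes up 2% of the stretching of the three forming and breaking bonds in the imaginary mode. Which partner gives up electrons on the way there? Partner A has given up 0.06 e of charge at the transition state, and partner B has taken up 0.06 e of charge at the transition state.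

Energies need a convention from here on: what follows is electronic energy at PBE0-D3(BJ)/def2-TZVP on geometries from B3LYP-D3(BJ)/def2-SVP in the gas phase, with each barrier counted from the separated molecules, wherever nothing else is named. What does it cost to bend each partner into its saddle-point shape? The electronic distortion energy of partner B at B3LYP-D3(BJ)/def2-SVP in the gas phase, 10.1 kcal/mol, is larger than that of partner A, 8.8 kcal/mol. What do the bent partners get back from each other? Their contact brings an electronic interaction energy of -28.0 kcal/mol between the two distorted partners at the transition state at B3LYP-D3(BJ)/def2-SVP in the gas phase.

How high, then, is the saddle point? The calculation arrives at a barrier of -4.7 kcal/mol at PBE0-D3(BJ)/def2-TZVP//B3LYP-D3(BJ)/def2-SVP in the gas phase, in electronic energy, above the separated molecules. Beside it stands a barrier of 5.3 kcal/mol at PBE0-D3(BJ)/def2-TZVP//B3LYP-D3(BJ)/def2-SVP in the gas phase, in electronic energy, above the complex of the two partners. Counted from the separated molecules this barrier is negative: the two first bind to a complex 10.0 kcal/mol below them, and the saddle point still lies below where they started. And where does the step end? It ends with a -43.2 kcal/mol reaction energy at PBE0-D3(BJ)/def2-TZVP//B3LYP-D3(BJ)/def2-SVP in the gas phase, in electronic energy, between the separate, relaxed molecules of the two sides.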